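`[CH2:6]=[S+:9][O-:7].C[C:5](C)=[CH:4]c1ccncc1`

Five atoms make up the ring in which everything happens: C6, S9 and O7 of one reactant, C4 and C5 of the other. Which bonds have to change inside it? The 4-pyridyl member, drawn whole, is `[CH2:6]=[S+:9][O-:7].C[C:5](C)=[CH:4]c1ccncc1>>C[C:5]1(C)[O:7][S:9][CH2:6][C@@H:4]1c1ccncc1`. Two bonds form, C6-C4 and O7-C5. C4-C5 drops to a single bond, and C6-S9 drops to a single bond. Going round the finished ring, one meets O7, S9, C6, C4 and C5, and then O7 again.

What stays fixed from member to member? The reactant `[CH2:6]=[S+:9][O-:7]` is common to all five, and C5 carries two methyl groups in each. What varies? One group, and it stands on C4, the carbon that takes the new bond from C6. The change therefore sits directly on a reacting atom. Two members carry a fluorinated carbon there: the trifluoromethyl group in `CC(C)=CC(F)(F)F` and the difluoromethyl group in `CC(C)=CC(F)F`. Three carry a ring, joined through a ring carbon. The 4-pyridyl group in `CC(C)=Cc1ccncc1` and the 3-pyridyl group in `CC(C)=Cc1cccnc1` are rings of six atoms that differ in the place of the ring nitrogen alone. The oxazol-2-yl group in `CC(C)=Cc1ncco1` is a ring of five atoms, and its attached carbon stands between the ring nitrogen and the ring oxygen.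

Does a group in that place change the height of the barrier at all, and does the kind of group count? Only a computed energy can settle that, and its terms have to be plain at the outset: what follows is electronic energy at ωB97M-V/def2-TZVP on geometries from B3LYP-D3(BJ)/def2-SVP in the gas phase wherever nothing else is named, with each barrier counted from the separated molecules. The members are compared by their exo transition states, and the endo ones are left out.

Start with two ring members of different ring size. Here the barrier in electronic energy above the separated molecules at ωB97M-V/def2-TZVP//B3LYP-D3(BJ)/def2-SVP in the gas phase for the 4-pyridyl member, 18.0 kcal/mol, and that for the oxazol-2-yl member, 18.5 kcal/mol, are about the same. Now the two fluorinated members: the barrier in electronic energy above the separated molecules at ωB97M-V/def2-TZVP//B3LYP-D3(BJ)/def2-SVP in the gas phase for the trifluoromethyl member, 17.3 kcal/mol, and that for the difluoromethyl member, 17.1 kcal/mol, are about the same. The 3-pyridyl member, the one still open, comes in with an 18.2 kcal/mol barrier in electronic energy above the separated molecules at ωB97M-V/def2-TZVP//B3LYP-D3(BJ)/def2-SVP in the gas phase for the 3-pyridyl member. How wide is the whole spread? The calculation finds a range of 1.4 kcal/mol between the lowest and the highest value of the barrier in electronic energy above the separated molecules at ωB97M-V/def2-TZVP//B3LYP-D3(BJ)/def2-SVP in the gas phase in the series. A careful reader wants a second yardstick beside it, and there is one: a range of 2.7 kcal/mol between the lowest and the highest value of the barrier in electronic energy above the separated molecules at B3LYP-D3(BJ)/def2-SVP in the gas phase in the series.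

What else changes from member to member? Each quantity has to be taken alone. Does the reaction energy go along with the barrier? Closing the ring in the 4-pyridyl case comes to a reaction energy of -38.0 kcal/mol in electronic energy between the separate, relaxed molecules of the two sides at ωB97M-V/def2-TZVP//B3LYP-D3(BJ)/def2-SVP in the gas phase for the 4-pyridyl member. The oxazol-2-yl group stands with a reaction energy of -36.3 kcal/mol in electronic energy between the separate, relaxed molecules of the two sides at ωB97M-V/def2-TZVP//B3LYP-D3(BJ)/def2-SVP in the gas phase for the oxazol-2-yl member. On the fluorinated side there is a reaction energy of -38.6 kcal/mol in electronic energy between the separate, relaxed molecules of the two sides at ωB97M-V/def2-TZVP//B3LYP-D3(BJ)/def2-SVP in the gas phase for the trifluoromethyl member, and beside it a reaction energy of -39.2 kcal/mol in electronic energy between the separate, relaxed molecules of the two sides at ωB97M-V/def2-TZVP//B3LYP-D3(BJ)/def2-SVP in the gas phase for the difluoromethyl member. The 3-pyridyl member has a reaction energy of -38.5 kcal/mol in electronic energy between the separate, relaxed molecules of the two sides at ωB97M-V/def2-TZVP//B3LYP-D3(BJ)/def2-SVP in the gas phase for the 3-pyridyl member.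

Energies leave the geometry open. How far has the ring closed at the transition state? Talk of progress and of charge needs its terms as well: by bond order is meant the Wiberg bond order in the IAO basis, by charge the IAO charge, at B3LYP-D3(BJ)/def2-SVP. The optimised structures give a common answer: the transition state is early in all five members.

Does the forming ring look alike in all five? One contact to check is the new bond at C5: in rising order of the length of O7-C5 at the transition state: the oxazol-2-yl member, 2.16 Å; the 4-pyridyl member, 2.25 Å, and the 3-pyridyl member, 2.26 Å, and the trifluoromethyl member, 2.26 Å, about the same; the difluoromethyl member, 2.34 Å. The oxazol-2-yl member calls for a look at both new bonds. Its structure has lengths of 2.26 Å for C6-C4 and 2.16 Å for O7-C5 at the transition state of the oxazol-2-yl member, and C6-C4 and O7-C5 are about equally far along at the transition state of the oxazol-2-yl member.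

One question remains, and it concerns the very atom that bears the varied group. What charge does C4 carry at the transition state? The members line up like this, in rising order of the charge on C4 at the transition state: the trifluoromethyl member, -0.24 e; the difluoromethyl member, -0.20 e, and the oxazol-2-yl member, -0.20 e, about the same; the 4-pyridyl member, -0.17 e, and the 3-pyridyl member, -0.16 e, about the same.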